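`[CH:9]#[N+:1][O-:3].FC(F)(F)Oc1ccc([C:5]#[N:6])cc1>>FC(F)(F)Oc1ccc(-[c:5]2[o:3][n:1][cH:9][n:6]2)cc1`

`FC(F)(F)[C:9]#[N+:1][O-:3].FC(F)(F)Oc1ccc([C:5]#[N:6])cc1>>FC(F)(F)Oc1ccc(-[c:5]2[o:3][n:1][c:9](C(F)(F)F)[n:6]2)cc1`

The two reactions drawn here belong to one class: read from left to right, each is a 1,3-dipolar cycloaddition of a nitrile oxide to a cyano group.

The single change between the two structures stands on C9 of the nitrile oxide: the hydrogen member has a hydrogen atom there, the trifluoromethyl member a trifluoromethyl group. The nitrile oxide is a chain of three heavy atoms in its core, with C9 triply bonded to N1 and N1 bonded to O3, a formal positive charge on N1 and a formal negative charge on O3. The partner is the same molecule in both reactions: a benzene ring that bears a cyano group, C5 triply bonded to N6, and, opposite it on the ring, a trifluoromethoxy group. In both reactions two bonds form: C9-N6 joins the carbon end of the nitrile oxide to the cyano nitrogen, and O3-C5 joins its oxygen end to the cyano carbon. No bond breaks as drawn. C9-N1 drops to a double bond, and N6-C5 drops to a double bond as well. The group that varies sits directly on a reacting atom: C9 gains the bond to N6 and keeps its bond to N1. Each product holds a ring of five atoms, an oxadiazole, running C5, O3, N1, C9, N6, with the benzene ring on C5 and, on C9, the hydrogen atom or the trifluoromethyl group of the nitrile oxide.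

Gaps of 1.0 kcal/mol or less are left uncalled; every barrier below is computed at B3LYP-D3(BJ)/def2-SVP in the gas phase; both kinds of energy are computed on one set of geometries, optimised at B3LYP-D3(BJ)/def2-SVP, with the harmonic frequencies from there; the two barriers have the same kind of zero: the separated molecules; 298.15 K and 1 atm, ideal gas, are the conditions of the free energies; at the saddle point the two molecules move as one: of two molecules' translation and rotation only one molecule's is left, and the free energy counts that loss where the electronic energy does not.

In electronic energy, the hydrogen member has a barrier of 11.8 kcal/mol and the trifluoromethyl member one of 9.5 kcal/mol: the two lie 2.3 kcal/mol apart, and the trifluoromethyl member has the lower barrier.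

The hydrogen member comes to a barrier of 23.9 kcal/mol in free energy, the trifluoromethyl member to one of 22.0 kcal/mol, a gap of 1.9 kcal/mol with the trifluoromethyl member as the lower.

From electronic energy to free energy the hydrogen member's barrier moves by +12.1 kcal/mol and the trifluoromethyl member's by +12.5 kcal/mol; with its sign, as the trifluoromethyl member's barrier less the hydrogen member's, the gap reads -2.3 kcal/mol and then -1.9 kcal/mol: a move of 0.4 kcal/mol.

Across 60 counted pairs of 45 reactions in this class, the same change of the kind of energy moves a barrier by 12.4 kcal/mol in the median and a pair's gap by 0.7 kcal/mol, sizes without sign; eight of ten gaps move by 1.2 kcal/mol or less; the order that is called in electronic energy, in 44 pairs, stands in free energy in 36, is turned round in none and is too close to call in 8; this pair is among those counted.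

For a further pair of this class, the gap in electronic energy carries over to free energy as it is, within 1.2 kcal/mol in eight cases of ten; the barriers themselves move at least twice as far: 12.4 kcal/mol in the median against 0.7 kcal/mol; none of these numbers says how accurate the harmonic treatment is.

With 0.4 kcal/mol, the move of this pair's gap lies within the allowance of 1.2 kcal/mol; the pair's order holds: the trifluoromethyl member has the lower barrier in electronic energy and in free energy.

How often such an estimate holds was counted on some computed cases of the class; for further cases it may hold less often.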